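How far along its path does the saddle point of this step lie, and does the step go with the others of its class?

Let us begin with what sits on the reacting atoms, and for that we need the step as drawn: `C/[N+:9]([CH2-:2])=[CH:3]\C#N.N#C[C:7]#[CH:5]>>C[N:9]1[CH2:2][C:7](C#N)=[CH:5][C@H:3]1C#N`. Two molecules stand on the left. Take the ylide first, `C/[N+:9]([CH2-:2])=[CH:3]\C#N`. Its centre is N9, which carries a methyl group and a formal positive charge. One neighbour of N9 is C2, a methylene end with two hydrogens and a formal negative charge. The other neighbour is C3, which carries one hydrogen and a cyano group, and a double bond joins it to N9. Now the alkyne, `N#C[C:7]#[CH:5]`. A triple bond joins C5 to C7. C7 carries a cyano group, and C5 carries one hydrogen. Each molecule therefore brings one cyano group, and each time it stands directly on a reacting carbon, while the other reacting carbon of that molecule carries hydrogen alone.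

The step drawn here, read from left to right, is a 1,3-dipolar cycloaddition of an azomethine ylide to an alkyne.

Now follow the atoms from left to right. Two bonds form, C3-C5 and C2-C7. Each new bond joins one end of the ylide to one end of the alkyne. C3, the ylide carbon with the cyano group, is joined to C5, the alkyne carbon with the hydrogen. C2, the methylene end, is joined to C7, the alkyne carbon with the cyano group. The drawing shows no bond breaking. C5-C7, a triple bond on the left, stands as a double bond on the right, and C3-N9, a double bond on the left, stands as a single bond.

Read the product the same way: `C[N:9]1[CH2:2][C:7](C#N)=[CH:5][C@H:3]1C#N`. It holds a five-membered ring, and going round it we meet N9, C2, C7, C5 and C3. The methyl group stays on N9, which now carries no formal charge, and C2 carries none either. C2 is still a methylene group, now lying between N9 and C7. The two cyano groups stay on their carbons, C3 and C7, and C5 stands between these two in the ring. C3 now bears four different groups and is drawn as a stereocentre, with its hydrogen, its cyano group, N9 and C5 around it.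

Energies are electronic, at B3LYP-D3(BJ)/def2-SVP in the gas phase, counted from the complex of the two partners; how far a bond has come means the share made of its change in Wiberg bond order between the path's two ends. The step has a barrier of 2.5 kcal/mol and a reaction energy of -61.3 kcal/mol. The saddle point in numbers: C3-C5 2.33 Å (bond order 0.26) and C2-C7 2.57 Å (bond order 0.16). 19%: so far, on the mean, the two forming bonds have come at the saddle point; over 123 steps of the class, computed alike, the median is 21%, and the middle eight tenths run from 15% to 23%: this step lies inside that span. Up to a reaction energy of -67.2 kcal/mol, their median, these steps make up the more downhill half, with saddle points at a median of 19%; the other half at 22%: in this class the bonds have come less far at the saddle points of the more downhill steps; this step is of the less downhill half. Three classes computed alike, in the order of their median reaction energies, each with that median and with the median of how far the bonds have come at its saddle points: this step's own class, 123 steps: -67.2 kcal/mol, 21%; 299 steps of the kind a 1,3-dipolar cycloaddition of a sulfine (a thiocarbonyl oxide) to an alkene: -30.6 kcal/mol, 37%; 46 steps of the kind a 1,3-shift of a silyl group from nitrogen to oxygen: +9.2 kcal/mol, 51%. On a next step of this step's class allow for 6 points to either side of the class's median: eight of ten or more of its steps lie within that; less far the more downhill that next step is. At the more reliable ωB97M-V/def2-TZVP the median reaction energy for the 1,3-dipolar cycloaddition of a sulfine to an alkene would be about -27 kcal/mol in place of -30.6 kcal/mol.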